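Let us start with what the forecaster could see: two drawn molecules, the product, the list of bonds that change, and the name of the method. It could see no energy, no length and no charge. On the board, partner A is `C[N:2]=[C:9]=O`, which bears N2 and C9, and partner B is `C[NH:3][CH:1]=O`, which bears C1 and N3. The product is `C[NH:3][C:9](=O)[N:2](C)[CH:1]=O`. Reading the drawings, N3-C9 forms and N2-C1 forms, while N3-C1 breaks. The formyl group leaves one nitrogen for the other, and the four atoms N3, C9, N2 and C1 make up the ring of four atoms at the transition state.

From these structures the forecaster expected a demanding climb. It reasoned that the lone pair on N3 is shared with the neighbouring carbonyl group, so that N3 should be a weak nucleophile toward C9. The forecaster thought that N2 would be a poor nucleophile toward C1 as well, since its lone pair is tied into the cumulated double bonds. A ring of four atoms was expected to be costly. The forecaster argued that the amide would have to give up its delocalisation in the same motion that bends the isocyanate out of line. For the geometry, the forecaster expected N3-C9 to be a good way toward a bond, since it judged this the easier bond to make. It expected N3-C1 to be stretched clearly beyond its amide length. The forecaster reasoned that making and breaking would be evenly balanced, and it guessed a central transition state.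

Now we go through the computed structure, geometry to begin with. For the new urea bond, the optimised saddle point has N3-C9 measuring 1.60 Å at the transition state, on the way to N3-C9 measuring 1.37 Å at the product end of the path. On this distance, the blind forecast of 1.70 Å for N3-C9 at the transition state came out 0.10 Å too long, which counts as a hit. We turn to the amide bond that has to go: the path starts with N3-C1 measuring 1.36 Å at the reactant end of the path and reaches N3-C1 measuring 1.57 Å at the transition state. The forecast of 1.80 Å for N3-C1 came out 0.23 Å too long. The remaining side of the ring shows N2-C1 measuring 2.02 Å.

How far along is each bond? A word on definitions: the charges are IAO charges and the bond orders are of Wiberg's kind, in the IAO basis, at B3LYP-D3(BJ)/def2-SVP. In these terms, N3-C9 has covered 60% of the way to its product bond order at the transition state, and N2-C1 has covered 30% of the way to its product bond order. For the breaking bond, N3-C1 has covered 39% of the way to its product bond order. We also note that on average the three forming and breaking bonds stand at 43% of their change in bond order. As to where the saddle point lies on the path, the blind forecast that the transition state would be central holds: this is a central transition state.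

That leaves the height. Our convention: barriers are counted from the complex of the two partners; unless something else is named they are given in electronic energy, in the gas phase, at M06-2X/def2-TZVP//B3LYP-D3(BJ)/def2-SVP. The two partners pay for their deformation, and the 40.0 kcal/mol of electronic energy to distort partner A, the 22.0 kcal/mol of electronic energy to distort partner B and the electronic interaction energy of -36.9 kcal/mol between them add up to the barrier of 25.1 kcal/mol in electronic energy above the separated molecules at B3LYP-D3(BJ)/def2-SVP in the gas phase. From the complex, the calculation finds a 33.4 kcal/mol barrier in electronic energy above the complex of the two partners at M06-2X/def2-TZVP//B3LYP-D3(BJ)/def2-SVP in the gas phase. Concerning this climb, the blind forecast of 40.0 kcal/mol for the barrier in electronic energy above the complex of the two partners at M06-2X/def2-TZVP//B3LYP-D3(BJ)/def2-SVP in the gas phase came out 6.6 kcal/mol too high.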